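`COC[C:4](=[O:3])[Si:1](C)(C)C`

Which groups sit on the reacting atoms? The carbonyl carbon C4 carries the doubly bonded O3, a trimethylsilyl group through Si1, and a methoxymethyl group. The ether oxygen of that group stands one methylene away from C4. The step as drawn is `COC[C:4](=[O:3])[Si:1](C)(C)C>>COC[C:4][O:3][Si:1](C)(C)C`.

The step drawn here, read from left to right, is a 1,2-shift of silicon from carbon to oxygen in an acylsilane.

What must change? Si1-O3 forms and Si1-C4 breaks, while C4-O3 drops to a single bond. C4 is left with two bonds, one to O3 and one to the methylene carbon.

What should this cost? From the structures one would expect gain and cost to pull against each other. The forecaster reasoned that the new silicon-oxygen bond should be stronger than the silicon-carbon bond it replaces. It argued that losing the carbon-oxygen double bond and creating a divalent carbon should outweigh that gain. The forecaster concluded that the product should lie above the reactant. It reasoned that the carbon-oxygen pi bond would have to be largely broken before the new silicon-oxygen bond could compensate.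

How high is the climb? What follows is electronic energy at ωB97M-V/def2-TZVP on geometries from B3LYP-D3(BJ)/def2-SVP in the gas phase wherever nothing else is named, with each barrier counted from the reactant at its lowest located minimum. The saddle point stands at a 32.1 kcal/mol barrier in electronic energy above the reactant at its lowest located minimum at ωB97M-V/def2-TZVP//B3LYP-D3(BJ)/def2-SVP in the gas phase. The blind forecast of 29.0 kcal/mol for the barrier in electronic energy above the reactant at its lowest located minimum at ωB97M-V/def2-TZVP//B3LYP-D3(BJ)/def2-SVP in the gas phase lies 3.1 kcal/mol under the calculated value.

Does the count depend on its starting point? Taken from the path's own reactant end, the calculation has a 31.2 kcal/mol barrier in electronic energy above the minimum at the reactant end of the path at ωB97M-V/def2-TZVP//B3LYP-D3(BJ)/def2-SVP in the gas phase.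

What does the method do to the number? On the geometries optimised at B3LYP-D3(BJ)/def2-SVP, the saddle point's and those of the minima on both sides, the barrier in electronic energy above the reactant at its lowest located minimum in the gas phase comes to 39.7 kcal/mol at B3LYP-D3(BJ)/def2-SVP, 36.6 kcal/mol at M06-2X/6-311+G(d,p), 32.4 kcal/mol at M06-2X/def2-TZVP, 39.4 kcal/mol at ωB97X-D/def2-SVP and 32.1 kcal/mol at ωB97M-V/def2-TZVP. Each shift can then be read against the level of the geometries. Going from B3LYP-D3(BJ)/def2-SVP to M06-2X/6-311+G(d,p)//B3LYP-D3(BJ)/def2-SVP, in electronic energy in the gas phase, lowers the barrier, counted from the reactant at its lowest located minimum, by 3.1 kcal/mol. Going from B3LYP-D3(BJ)/def2-SVP to M06-2X/def2-TZVP//B3LYP-D3(BJ)/def2-SVP, in electronic energy in the gas phase, lowers the barrier, counted from the reactant at its lowest located minimum, by 7.3 kcal/mol. Going from B3LYP-D3(BJ)/def2-SVP to ωB97X-D/def2-SVP//B3LYP-D3(BJ)/def2-SVP, in electronic energy in the gas phase, moves the barrier, counted from the reactant at its lowest located minimum, by 0.3 kcal/mol, which counts as about the same.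

What does a surrounding medium do? Going from the gas phase to a conductor-like polarizable continuum model of acetonitrile at B3LYP-D3(BJ)/def2-SVP, in electronic energy, moves the barrier, counted from the reactant at its lowest located minimum, by 0.7 kcal/mol, which counts as about the same, and going from the gas phase to the SMD (solvation model based on density) continuum model of acetonitrile at B3LYP-D3(BJ)/def2-SVP, in electronic energy, moves the barrier, counted from the reactant at its lowest located minimum, by 0.3 kcal/mol, which counts as about the same. Likewise, going from the gas phase to a conductor-like polarizable continuum model of toluene at B3LYP-D3(BJ)/def2-SVP, in electronic energy, moves the barrier, counted from the reactant at its lowest located minimum, by 0.3 kcal/mol, which counts as about the same, and going from the gas phase to the SMD (solvation model based on density) continuum model of toluene at B3LYP-D3(BJ)/def2-SVP, in electronic energy, moves the barrier, counted from the reactant at its lowest located minimum, by 0.2 kcal/mol, which counts as about the same.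

Where does the step lead? The path has a reaction energy in electronic energy between the minima at the two ends of the path at ωB97M-V/def2-TZVP//B3LYP-D3(BJ)/def2-SVP in the gas phase that comes to 23.7 kcal/mol. It also has a reaction energy in electronic energy between the minima at the two ends of the path at B3LYP-D3(BJ)/def2-SVP in the gas phase that comes to 30.7 kcal/mol. The two sides have a reaction energy in electronic energy between the separate, relaxed molecules of the two sides at ωB97M-V/def2-TZVP//B3LYP-D3(BJ)/def2-SVP in the gas phase that comes to 24.5 kcal/mol. The blind forecast of 17.0 kcal/mol for the reaction energy in electronic energy between the separate, relaxed molecules of the two sides at ωB97M-V/def2-TZVP//B3LYP-D3(BJ)/def2-SVP in the gas phase lies 7.5 kcal/mol under the calculated value.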